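The question is which bonds change in the step below, between which atoms, and how high its barrier is.

In `CNC(=O)[CH2:3][CH2:7][Se@:8](C)=[O:2]>>CNC(=O)[CH:3]=[CH2:7].C[Se:8][OH:2]`, C3 is a methylene carbon next to the carbonyl carbon of the methylamide group, and it carries the named hydrogen H3 and one further hydrogen. C7 is the neighbouring methylene carbon, bonded to C3 on one side and to the selenium atom Se8 on the other. Se8 carries C7, a methyl group and the oxygen O2, to which it is drawn with a double bond, and the structure marks a configuration at this selenium.

The step drawn here, read from left to right, is a selenoxide syn elimination.

The reactant `CNC(=O)[CH2:3][CH2:7][Se@:8](C)=[O:2]` is one neutral, open-chain molecule: two methylene carbons link the methylamide group at one end to the methyl selenium oxide unit at the other. Five named atoms take part, and as drawn they run in the chain H3, C3, C7, Se8, O2. The amide nitrogen, its methyl group, the carbonyl group and the methyl group on selenium carry no label, and the bonds within these groups stand outside the change.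

Two bonds break and one forms. H3-C3 breaks. C7-Se8 breaks. H3-O2 forms. C3-C7 rises to a double bond. O2 remains bonded to Se8, drawn with a double bond on the left and a single bond on the right. No other reagent is drawn: one molecule stands on the left, and two stand on the right.

The amide product `[CH2:7]=[CH:3]C(=O)NC` has a new carbon-carbon double bond at the end of its chain, with C3 bearing one hydrogen and C7 bearing two. In the selenium product `C[Se:8][OH:2]`, Se8 bears its methyl group and O2, and O2 now bears the former H3.

B3LYP-D3(BJ)/def2-SVP for energies, geometries and harmonic frequencies alike, an ideal gas at 298.15 K and 1 atm; in this class one molecule passes through the saddle point, and barriers count from the reactant at its lowest located minimum.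

Added here are the changes in zero-point energy and thermal enthalpy and the entropy term, which is minus the temperature times the change in entropy.

A correction of -3.4 kcal/mol leads from 20.7 kcal/mol in electronic energy to 17.3 kcal/mol in free energy.

Four in five of 69 counted reactions of the class show a correction from -4.3 kcal/mol to -3.0 kcal/mol, median -3.6 kcal/mol; here it lies inside that range.

Among these reactions a correction of -3.6 kcal/mol brought the electronic barrier to the one in free energy, within a margin of 0.7 kcal/mol, in at least four cases in five.

Here: 17.1 kcal/mol with the median correction, 17.3 kcal/mol by the calculation: 0.2 kcal/mol apart, inside the margin. This step's electronic barrier is better taken from ωB97M-V/def2-TZVP, which on the same geometries gives 27.9 kcal/mol.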